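Student: When someone quotes the barrier of this cycloaddition, which number do they mean?

Tutor: Let us begin with the structures as drawn. The diene `[CH2:3]=[CH:7]/[CH:1]=[CH:2]/F` carries a fluorine on C2, one of its two terminal carbons, while the other terminus, C3, is a plain methylene end. The partner `[CH2:6]=[CH:8]C(=O)NC` carries a methylamide group on C8, and C6 is its methylene end. In the product `CNC(=O)[C@@H:8]1[CH2:6][CH2:3][CH:7]=[CH:1][C@H:2]1F` the bonds C3-C6 and C2-C8 are new bonds. The fluorine and the amide group therefore stand on neighbouring carbons of a six-membered ring. The path considered is the exo one, with the amide carbonyl s-cis to the C6-C8 double bond.

The forecaster reasoned that the amide carbonyl would draw electron density out of its double bond. It thought that electrons would therefore flow from the diene into that partner. The forecaster judged the amide a moderate activator and the fluorinated diene slightly deactivated, and it expected the exo approach to add a small penalty to the barrier. For the reaction energy, the forecaster reasoned that two pi bonds would turn into two sigma bonds in a ring. It expected the fluorine on a saturated carbon and the lost amide conjugation to trim the release slightly.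

Before any energy, a convention: the level is ωB97M-V/def2-TZVP//B3LYP-D3(BJ)/def2-SVP in the gas phase and the energies are given in electronic energy, unless something else is named; a barrier is counted from the separated molecules. For the saddle point the calculation finds a barrier in electronic energy above the separated molecules at ωB97M-V/def2-TZVP//B3LYP-D3(BJ)/def2-SVP in the gas phase that comes to 15.9 kcal/mol. Concerning that climb, the blind forecast of 19.5 kcal/mol for the barrier in electronic energy above the separated molecules at ωB97M-V/def2-TZVP//B3LYP-D3(BJ)/def2-SVP in the gas phase was 3.6 kcal/mol too high. The product side comes out with a -49.5 kcal/mol reaction energy in electronic energy between the separate, relaxed molecules of the two sides at ωB97M-V/def2-TZVP//B3LYP-D3(BJ)/def2-SVP in the gas phase. The blind forecast of -39.0 kcal/mol for the reaction energy in electronic energy between the separate, relaxed molecules of the two sides at ωB97M-V/def2-TZVP//B3LYP-D3(BJ)/def2-SVP in the gas phase was 10.5 kcal/mol too high.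

Now keep the same saddle point and change the kind of energy. With vibrations included, going from electronic energy to electronic energy with zero-point energy at B3LYP-D3(BJ)/def2-SVP in the gas phase raises the barrier, counted from the separated molecules, by 2.0 kcal/mol. Next in line stands a barrier in enthalpy above the separated molecules at ωB97M-V/def2-TZVP//B3LYP-D3(BJ)/def2-SVP in the gas phase that comes to 17.0 kcal/mol. The harmonic free energy yields a barrier in free energy (harmonic, 1 atm) above the separated molecules at ωB97M-V/def2-TZVP//B3LYP-D3(BJ)/def2-SVP in the gas phase that comes to 31.0 kcal/mol. As for the standard state, the same treatment has a barrier in free energy (harmonic, 1 M) above the separated molecules at ωB97M-V/def2-TZVP//B3LYP-D3(BJ)/def2-SVP in the gas phase that comes to 29.1 kcal/mol.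

One refinement remains. In the treatment of low modes after Grimme, each vibration's entropy lies between that of a harmonic oscillator and that of a free rotor, closer to the rotor the softer the vibration, while zero-point energy and enthalpy stay harmonic. Treated this way, the step shows a barrier in free energy (low modes after Grimme, 1 atm) above the separated molecules at ωB97M-V/def2-TZVP//B3LYP-D3(BJ)/def2-SVP in the gas phase that comes to 31.6 kcal/mol.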